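Given `[H]/N=[C:7](/C)[CH:5]=C.CC[OH:3]>>[H]/N=[C:7](/C)[O:3]CC.C=[CH2:5]`, which of the bonds H3-C5, O3-C7, O3-H3 and C7-C5 forms, which breaks, and how high is the barrier of the step? What changes in this step is this: a carbon-hydrogen bond forms, a carbon-oxygen bond forms, a carbon-carbon bond breaks and a hydrogen-oxygen bond breaks; the class of this step holds steps that start from two molecules, taken from a public data set and computed anew, that share one pattern of such changes with it. In the steps of one class the same bonds change and the same ones share an atom; the members have at most 10 non-hydrogen atoms. The first reactant is an imine, `[H]/N=[C:7](/C)[CH:5]=C`. Its imine carbon, C7, carries a double bond to a nitrogen that bears one hydrogen, a methyl group, and C5. C5 is the inner carbon of a vinyl group: it bears one hydrogen and a double bond to a terminal methylene carbon. The chain from the nitrogen through C7 and C5 to that terminal carbon holds two double bonds, with a single bond between C7 and C5. The other reactant is ethanol, `CC[OH:3]`, whose O3 bears H3 and an ethyl group. H3-C5 forms and O3-C7 forms, while O3-H3 breaks and C7-C5 breaks. At the saddle point the reacting atoms make a ring of four atoms, in the order O3, H3, C5, C7. The new bond at C7 goes to O3: the product `[H]/N=[C:7](/C)[O:3]CC` is ethyl ethanimidate, with an ethoxy oxygen on C7 where the vinyl group stood. The new bond at C5 goes to H3, and the vinyl group leaves as ethene, `C=C`. Measured from the separated molecules, the two barriers share one level, B3LYP-D3(BJ)/def2-SVP, which also gave geometries and harmonic frequencies; each gas counts as ideal, 1 atm, 298.15 K; in this class two molecules meet at the saddle point. A free energy of activation holds more than the electronic barrier: the changes in zero-point energy and thermal enthalpy, and the entropy change times minus the temperature. In electronic energy the barrier is 71.5 kcal/mol, in free energy 78.0 kcal/mol: this step's correction comes to +6.5 kcal/mol. At the saddle point the two partners travel and tumble as one body; the free motion that is lost shows in the entropy term, +10.8 kcal/mol by itself. Four in five of 66 counted steps of the class show a correction from +6.5 kcal/mol to +9.8 kcal/mol, median +7.8 kcal/mol; this step's correction lies at the lower end of that range. To estimate a further step of this class, add 7.8 kcal/mol to its electronic barrier and expect to be within 2.0 kcal/mol, as for at least four in five counted steps. On this step the rule predicts 79.3 kcal/mol, the calculation finds 78.0 kcal/mol, 1.3 kcal/mol away, inside the margin. On the same geometries the more reliable ωB97M-V/def2-TZVP gives this step an electronic barrier of 80.4 kcal/mol.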